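`C[N:2]=[N+:6]=[N-:5].C[C:8]#[C:7]C1OCCO1`

Both reactions start from the same azide, `C[N:2]=[N+:6]=[N-:5]`, in which N2 carries a methyl group, N5 is the terminal nitrogen and N6 stands between them. The other partner is an alkyne with a methyl group on C8 and the varied group on C7. The two reactions as drawn are `C[N:2]=[N+:6]=[N-:5].C[C:8]#[C:7]C1OCCO1>>C[n:2]1[n:6][n:5][c:8](C)[c:7]1C1OCCO1` and `C[N:2]=[N+:6]=[N-:5].C[C:8]#[C:7]c1ccoc1>>C[n:2]1[n:6][n:5][c:8](C)[c:7]1-c1ccoc1`. In one the alkyne is `C[C:8]#[C:7]C1OCCO1`, with a 1,3-dioxolan-2-yl group on C7; in the other it is `C[C:8]#[C:7]c1ccoc1`, with a 3-furyl group in that place. Two bonds form, N2-C7 and N5-C8, and these close a new ring of five atoms. The one change therefore sits directly on an atom that gains a bond. The carbon of the 1,3-dioxolan-2-yl group joined to C7 is saturated and bears two ring oxygens and one hydrogen, whereas the 3-furyl group joins C7 through a carbon of the furan ring.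

From these structures the forecaster reasoned that the saturated carbon could not conjugate with the triple bond. A tetrahedral carbon beside the incoming N2 should raise the barrier somewhat. The forecaster expected conjugation of the 3-furyl ring with the triple bond to spread the character developing on the reacting carbons. The forecaster concluded that the 3-furyl member would have the lower barrier, and it guessed the size of the gap.

What follows is electronic energy at ωB97M-V/def2-TZVP on geometries from B3LYP-D3(BJ)/def2-SVP in the gas phase, with each barrier counted from the complex of the two partners, wherever nothing else is named. On the order of the two barriers, the blind forecast that the 3-furyl member would have the lower barrier does not hold: the barrier in electronic energy above the complex of the two partners at ωB97M-V/def2-TZVP//B3LYP-D3(BJ)/def2-SVP in the gas phase for the 1,3-dioxolan-2-yl member, 23.1 kcal/mol, is lower than that for the 3-furyl member, 25.7 kcal/mol. The blind forecast of 1.5 kcal/mol for the gap by which the 3-furyl member would lie below the other, both barriers taken in electronic energy above the complex of the two partners at ωB97M-V/def2-TZVP//B3LYP-D3(BJ)/def2-SVP in the gas phase, came out 4.1 kcal/mol too large. Taken from one member to the other, the barrier in electronic energy above the complex of the two partners at ωB97M-V/def2-TZVP//B3LYP-D3(BJ)/def2-SVP in the gas phase of the 1,3-dioxolan-2-yl member lies 2.6 kcal/mol below that of the 3-furyl member.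

By bond order is meant the Wiberg bond order in the IAO basis, by charge the IAO charge, at B3LYP-D3(BJ)/def2-SVP. The varied group sits on C7. The bond to ask about next is N2-C7, and beside it N5-C8 at the carbon with the methyl group. How far has each come at the transition state? N5-C8 and N2-C7 are about equally far along at the transition state of the 1,3-dioxolan-2-yl member, and at the transition state of the 3-furyl member, N5-C8 and N2-C7 are about equally far along. The transition state is early in both members. Across the reacting atoms, the two members are about the same in the share of its change in bond order that N2-C7 has made, the share of its change in bond order that N5-C8 has made, the charge on N2, the charge on N5 and the charge on C8, all at the transition state. On C7 itself, the atom that carries the varied group, the charge on C7 at the transition state of the 3-furyl member, -0.04 e, is more positive than that at the transition state of the 1,3-dioxolan-2-yl member, -0.09 e.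

Each reaction ends in its ring, `Cc1nnn(C)c1C1OCCO1` and `Cc1nnn(C)c1-c1ccoc1`. The reaction energy in electronic energy between the minima at the two ends of the path at ωB97M-V/def2-TZVP//B3LYP-D3(BJ)/def2-SVP in the gas phase for the 3-furyl member, -68.4 kcal/mol, is higher than that for the 1,3-dioxolan-2-yl member, -71.6 kcal/mol.

The method that produced the geometries offers a second view of the two barriers. The 1,3-dioxolan-2-yl member shows a barrier of 19.6 kcal/mol in electronic energy above the complex of the two partners at B3LYP-D3(BJ)/def2-SVP in the gas phase for the 1,3-dioxolan-2-yl member. The 3-furyl member comes to a barrier of 22.3 kcal/mol in electronic energy above the complex of the two partners at B3LYP-D3(BJ)/def2-SVP in the gas phase for the 3-furyl member.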